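How does a hydrogen get from the methyl group of this ketone to its oxygen, and what does the trip cost?

Let us go through it patiently, from the left of the arrow to the right. Here is the step, with labels on the reacting atoms: `C1CC[C:6]([C:1](C2CC2)=[O:4])=[C:8]([CH3:5])C1>>C1CC/[C:6](=[C:1](\C2CC2)[OH:4])[C:8](=[CH2:5])C1`. As drawn, from left to right, this step is a [1,5] sigmatropic shift of hydrogen from a methyl group, cis to the carbonyl group, to the oxygen of an enone or enal, giving a dienol.

Start at the reactant end of the path, where every bond stands as drawn. The ring has six carbons, and C6 and C8 are neighbours in it, joined by a double bond. C8 carries the methyl carbon C5, and H5 is one of the three hydrogens on C5. C6 carries the carbonyl carbon C1, which is double-bonded to O4 and also holds a three-membered ring.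

Now read the right-hand side. The former H5 sits on O4, C5 is a methylene end double-bonded to C8, C1 is double-bonded to C6, and C8 and C6 are joined by a single bond. Both rings stay closed.

So the drawing asks for this: H5-O4 forms and H5-C5 breaks. Further along the chain, C5-C8 rises to a double bond, C6-C1 rises to a double bond, C8-C6 drops to a single bond and C1-O4 drops to a single bond. Trace the atoms in a line, C5, C8, C6, C1, O4, and you see that H5 moves from one end of that chain to the other.

Two conventions for the numbers come next. Unless the sentence names something else, read every energy as electronic energy at B3LYP-D3(BJ)/def2-SVP in the gas phase and every barrier as measured from the minimum at the reactant end of the path. Also, the bond orders are of Wiberg's kind, in the IAO basis.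

Now look at H5-O4 and H5-C5 on the path: at 25% of the stretch of the path in which the bonds change, the electronic energy at B3LYP-D3(BJ)/def2-SVP in the gas phase is 20.2 kcal/mol above the minimum at the reactant end of the path, with H5-O4 at 1.53 Å (bond order 0.14), H5-C5 at 1.14 Å (0.76).

Where on the path does the transition state lie? The transition state lies at 44% of the stretch of the path in which the bonds change. And how far have the two bonds at H5 come at that saddle point? Early or late is judged here by the bond orders: on average the two forming and breaking bonds have come 54% of their way at the transition state (early under 40%, late over 60%), which makes it central; the place on the way, in per cent of the stretch, is a second measure. How high is the barrier? The calculation gives a barrier of 29.5 kcal/mol in electronic energy above the minimum at the reactant end of the path at B3LYP-D3(BJ)/def2-SVP in the gas phase. Beside it stands a barrier of 33.3 kcal/mol in electronic energy above the minimum at the reactant end of the path at ωB97M-V/def2-TZVP//B3LYP-D3(BJ)/def2-SVP in the gas phase. The path runs in one stage.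

Then read H5-O4 and H5-C5 once again: at 93% of the stretch of the path in which the bonds change, the electronic energy at B3LYP-D3(BJ)/def2-SVP in the gas phase is 18.5 kcal/mol above the minimum at the reactant end of the path, with H5-O4 at 0.98 Å (bond order 0.76), H5-C5 at 1.84 Å (0.08). At 93% of that stretch the path is not yet at its end: the energy there lies 5.4 kcal/mol above the minimum at the product end of the path. The step as drawn has a reaction energy that comes to 13.1 kcal/mol in electronic energy between the minima at the two ends of the path at B3LYP-D3(BJ)/def2-SVP in the gas phase.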